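`C/[C:4]([CH:5]=[CH2:7])=[CH:1]\N`

One bond has to be made here: C1-C7 forms. No bond is broken outright. In the reactant `C/[C:4]([CH:5]=[CH2:7])=[CH:1]\N` the atoms C1, C4, C5 and C7 stand in a chain, C1 bearing the amino group and C4 the methyl group. Joining the chain's two ends gives `C[C:4]1=[CH:5][CH2:7][C@@H:1]1N`. Along the way C4-C1 drops to a single bond, C4-C5 rises to a double bond, and C5-C7 drops to a single bond. At the saddle point the reacting atoms form a ring of four atoms.

What has to be known before any height is quoted? Where the structures come from. The saddle point and the minima on both sides of it were optimised at B3LYP-D3(BJ)/def2-SVP in the gas phase; each other level named below is a single point on those structures. The convention has to be fixed as well: what follows is electronic energy at B3LYP-D3(BJ)/def2-SVP in the gas phase wherever nothing else is named, with each barrier counted from the minimum at the reactant end of the path.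

How high is the climb to the saddle point at the level that found the structures? The ring closure meets a barrier of 35.9 kcal/mol in electronic energy above the minimum at the reactant end of the path at B3LYP-D3(BJ)/def2-SVP in the gas phase. What does the next level say of the same climb? The single points yield a barrier of 36.1 kcal/mol in electronic energy above the minimum at the reactant end of the path at B3LYP/def2-SVP//B3LYP-D3(BJ)/def2-SVP in the gas phase. And the third level? There the calculation has a barrier of 35.9 kcal/mol in electronic energy above the minimum at the reactant end of the path at ωB97M-V/def2-TZVP//B3LYP-D3(BJ)/def2-SVP in the gas phase.

A sceptic also asks where the path ends relative to its start. For the closure of C1-C7 the optimising level returns a reaction energy of 12.4 kcal/mol in electronic energy between the minima at the two ends of the path at B3LYP-D3(BJ)/def2-SVP in the gas phase. The second level assigns it a reaction energy of 12.2 kcal/mol in electronic energy between the minima at the two ends of the path at B3LYP/def2-SVP//B3LYP-D3(BJ)/def2-SVP in the gas phase. The third level comes to a reaction energy of 8.5 kcal/mol in electronic energy between the minima at the two ends of the path at ωB97M-V/def2-TZVP//B3LYP-D3(BJ)/def2-SVP in the gas phase.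

How far does each barrier stand from that of the optimising level? For the second level, set against B3LYP-D3(BJ)/def2-SVP, B3LYP/def2-SVP//B3LYP-D3(BJ)/def2-SVP moves the barrier, counted from the minimum at the reactant end of the path, by 0.2 kcal/mol, which counts as about the same, both in electronic energy in the gas phase. For the third, set against B3LYP-D3(BJ)/def2-SVP, ωB97M-V/def2-TZVP//B3LYP-D3(BJ)/def2-SVP moves the barrier, counted from the minimum at the reactant end of the path, by 0.0 kcal/mol, which counts as about the same, both in electronic energy in the gas phase.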